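`Br[C:7]#[N+:5][O-:6].CS[CH:1]=[CH2:2]>>CS[C@H:1]1[C:7](Br)=[N:5][O:6][CH2:2]1`

`Br[C:7]#[N+:5][O-:6].COC[CH:1]=[CH2:2]>>COC[C@H:1]1[C:7](Br)=[N:5][O:6][CH2:2]1`

The pair shown is made of two reactions of a single class: from left to right as drawn, a 1,3-dipolar cycloaddition of a nitrile oxide to an alkene each time.

Both reactions share the nitrile oxide `Br[C:7]#[N+:5][O-:6]` on the left-hand side, with bromine on C7, and in both the second molecule on that side is a terminal alkene with a double bond between C1 and C2. In the methylthio member this alkene is `CS[CH:1]=[CH2:2]`, in the methoxymethyl member `COC[CH:1]=[CH2:2]`. The right-hand side holds a single molecule, `CS[C@H:1]1[C:7](Br)=[N:5][O:6][CH2:2]1` for the methylthio member and `COC[C@H:1]1[C:7](Br)=[N:5][O:6][CH2:2]1` for the methoxymethyl member, each with a five-membered ring of C1, C7, N5, O6 and C2. Two bonds form, C7-C1 and O6-C2. No drawn bond is gone: C7-N5 drops to a double bond, C1-C2 drops to a single bond, and the formal charges on N5 and O6 are absent on the right-hand side. The one changed group is the methylthio group in the methylthio member and the methoxymethyl group in the methoxymethyl member. It sits directly on C1, an atom with a new bond, on each side: on the alkene carbon on the left-hand side, and on the ring carbon bonded to C7 and C2 on the right-hand side.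

Only the medium changes; the reaction energies stay electronic and at B3LYP-D3(BJ)/def2-SVP; the structures of reactants and products were optimised once, in the gas phase, and both media use them; a reaction energy is, for both members, the difference between the separate, relaxed molecules of the two sides, left-hand side subtracted from right-hand side; lower means further towards the negative; at 1.0 kcal/mol or less apart, two reaction energies are too close to call. Taken in the gas phase, the reaction energy is -49.1 kcal/mol in the methylthio member's case and -52.1 kcal/mol in the methoxymethyl member's; the difference comes to 3.0 kcal/mol, and the lower value belongs to the methoxymethyl member. In a conductor-like polarizable continuum model of toluene the methylthio member shows a reaction energy of -49.3 kcal/mol, the methoxymethyl member one of -52.7 kcal/mol: the methoxymethyl member is lower in reaction energy by 3.4 kcal/mol. Run the methoxymethyl member's reaction forwards and the methylthio member's backwards, on paper: the energy of that exchange is the methoxymethyl member's reaction energy less the methylthio member's. On going from the gas phase to the conductor-like model of toluene the reaction energy of the methylthio member shifts by -0.2 kcal/mol, the one of the methoxymethyl member by -0.6 kcal/mol: the difference goes from -3.0 kcal/mol to -3.4 kcal/mol, a change of 0.4 kcal/mol. Within the class (865 counted pairs from 961 reactions), the median sizes are 0.4 kcal/mol for the shift of a reaction energy and 0.3 kcal/mol for the change of a difference; in eight pairs out of ten the change stays at 0.7 kcal/mol or less; ranking is possible in the gas phase for 624 pairs: in the conductor-like model of toluene the ranking comes out the same in 589, opposite in none, too close to call in 35; that count includes this pair. Looking ahead to the next pair of this class, no correction is applied: the difference in the gas phase is taken over in the conductor-like model of toluene, and eight times out of ten that misses by 0.7 kcal/mol or less; in 589 of the 624 ranked pairs the lower member stays the same; single reaction energies are shifted more, but less than twice as much: 0.4 kcal/mol against 0.3 kcal/mol in the median; the 0.7 kcal/mol reflects how the differences scatter, not how accurate the continuum model is. This pair's own difference changes by 0.4 kcal/mol between the two settings, within the rule's 0.7 kcal/mol; in the gas phase as in the conductor-like model of toluene, the lower reaction energy belongs to the methoxymethyl member.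

How often such an estimate holds was counted on some computed cases of the class; for further cases it may hold less often.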